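The forecaster saw the two drawn structures, the list of bonds that change, the method and the medium; it saw no energy, no length and no bond order. The reactant `C1=C[CH2:9][CH2:8][CH2:5]OC1` is a seven-membered ring that holds one oxygen atom and one carbon-carbon double bond. C9 stands next to that double bond and carries H9. C8 is the methylene group beside C9, and C5 is the methylene group that links C8 to the ring oxygen. The product `C(=C/[CH:9]=[CH2:8])/CO[CH3:5]` is an open chain. To get there, C8-C5 breaks and the ring opens. C9-H9 breaks, and C5-H9 forms, so C5 ends as the methyl group on oxygen. C8-C9 rises to a double bond that stands next to the double bond already present. The four reacting atoms C9, H9, C5 and C8 close a ring of four atoms at the transition state.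

The forecaster reasoned that a hydrogen atom crossing the very bond that is being cut would find poor orbital overlap in so tight a ring. It reasoned that H9 would have to sit between two carbon atoms that are moving apart. The forecaster pictured the transition state as a pair of radical centres, one of allyl type on the side of C9 and C8 and one at C5 beside the oxygen, though in fact cutting C8-C5 alone leaves a homoallyl radical at C8, not an allyl one, and that side can gain allyl character only as H9 leaves C9. It thought that the neighbouring double bond would weaken the bond from C9 to H9, that the oxygen would stabilise C5, and that the conjugation in the product would help somewhat. The forecaster concluded that the barrier should lie close to the cost of simply cutting the carbon-carbon bond into two radicals. For the geometry it expected C8-C5 to be stretched beyond bonding distance and C9-H9 to be elongated with H9 partway to C5. The forecaster judged that the bond changes would be roughly midway, so the transition state was expected to be central.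

The geometry comes first. In the ring, the calculation gives C8-C5 at 1.53 Å at the reactant end of the path and C9-H9 at 1.11 Å. At the saddle point it gives lengths of 1.66 Å for C5-H9 and 1.47 Å for C9-H9 and 2.17 Å for C8-C5 at the transition state. The nature of this stationary point is marked by a single imaginary frequency of 1561i cm-1. The motion along that mode belongs to the hydrogen atom: of the stretching of the three forming and breaking bonds in the imaginary mode, C5-H9 makes up 51%, and of the stretching of the three forming and breaking bonds in the imaginary mode, C9-H9 makes up 48%.

How far has each bond gone at this point? In what comes next, charges are IAO charges and bond orders are Wiberg bond orders in the IAO basis, at B3LYP-D3(BJ)/def2-SVP. The calculation finds that C9-H9 stands at 74% of its change in bond order at the transition state and that C8-C5 stands at 65% of its change in bond order. For the new bond to the methyl carbon, C5-H9 stands at 10% of its change in bond order. The calculation also finds that on average the three forming and breaking bonds stand at 50% of their change in bond order, with a synchronicity of 0.60 at the transition state. As for the sequence, along the path C8-C5 changes before C5-H9, and along the path the bonds change in one stage. The migrating hydrogen carries 0.13 e on H9 at the reactant end of the path and 0.32 e on H9 at the transition state.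

The height of the saddle point is the remaining question. For this, energies are given in electronic energy at M06-2X/def2-TZVP//B3LYP-D3(BJ)/def2-SVP in the gas phase, unless something else is named, and a barrier is counted from the minimum at the reactant end of the path. The calculation gives a 115.3 kcal/mol barrier in electronic energy above the minimum at the reactant end of the path at M06-2X/def2-TZVP//B3LYP-D3(BJ)/def2-SVP in the gas phase. For the ring opening as a whole it gives a reaction energy of 19.9 kcal/mol in electronic energy between the minima at the two ends of the path at M06-2X/def2-TZVP//B3LYP-D3(BJ)/def2-SVP in the gas phase.

The verdicts go item by item. On the barrier: the blind forecast of 78.0 kcal/mol for the barrier in electronic energy above the minimum at the reactant end of the path at M06-2X/def2-TZVP//B3LYP-D3(BJ)/def2-SVP in the gas phase came out 37.3 kcal/mol too low. On the carbon-hydrogen distance: the blind forecast of 1.40 Å for C9-H9 at the transition state came out 0.07 Å too short, which counts as a hit. On the carbon-carbon distance: the forecast of 2.20 Å for C8-C5 came out 0.03 Å too long, which counts as a hit. On the place of the saddle point along the path: the blind forecast that the transition state would be central holds: the transition state is central.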